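`[H]/N=[CH:2]/[N:1]=[N:3]/C`

How does the barrier of this step compare between two kinds of calculation on one set of geometries, does the step go with its class, and what is to be allowed for on a next step of that class? The reacting carbon C2 carries H2 and an imino group; its neighbour, the reacting nitrogen N1, carries no hydrogen and is doubly bonded to N3, which bears a methyl group: `[H]/N=[CH:2]/[N:1]=[N:3]/C>>[H]/N=[C-:2]/[NH+:1]=[N:3]/C`. The steps classed with this one are steps that start from one molecule, taken from two public data sets and computed anew; they share one pattern of bonds with it: a hydrogen-nitrogen bond forms and a carbon-hydrogen bond breaks. Of a structure only the changing bonds, and which of them have an atom in common, decide on membership; 9 non-hydrogen atoms is the largest member's size. The reactant `[H]/N=[CH:2]/[N:1]=[N:3]/C` is a neutral open chain of five non-hydrogen atoms: the imino nitrogen, C2, N1, N3 and the methyl carbon. None of the five bears a formal charge. The imino nitrogen holds one hydrogen and the methyl carbon three. N1 and N3 make up an azo unit between C2 and the methyl carbon. H2 passes from C2 to its neighbour N1: C2-H2 breaks and N1-H2 forms in the same step. The product `[H]/N=[C-:2]/[NH+:1]=[N:3]/C` has the new bond N1-H2: N1 now bears the former H2 and a formal positive charge, and C2 bears the imino group and a formal negative charge. Geometries from B3LYP-D3(BJ)/def2-SVP; on them electronic energies in the gas phase, barriers from the minimum at the reactant end of the path. At M06-2X/def2-TZVP this step's barrier is 75.4 kcal/mol, at ωB97M-V/def2-TZVP 76.7 kcal/mol: a move by +1.3 kcal/mol. Eight of ten of the 223 steps of its class computed alike show a move between -2.5 kcal/mol and 0.0 kcal/mol, with a median of -1.2 kcal/mol: this step lies over the upper end of that span. The class moves by -1.2 kcal/mol in the median, by less than its allowance; on a single step the median may help or not; for a next step computed alike expect the barrier at ωB97M-V/def2-TZVP within 1.3 kcal/mol of its barrier at M06-2X/def2-TZVP plus the class's median: in the class itself that held for eight of ten or more of the steps. This step's own two misses: 1.3 kcal/mol with nothing added, 2.5 kcal/mol with the median added (74.2 kcal/mol against 76.7 kcal/mol); the second is outside the allowance; here the barrier at M06-2X/def2-TZVP taken as it is lies nearer than the sum. This step is one of the 223 steps counted.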